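What did the forecaster see at first? This drawing: `n1cc(C#Cc2c(cccc2F)F)c2c([c:7]1[Cl:3])cccc2.c1c[n-:8]nc1>>c1cc2[c:7](ncc(c2cc1)C#Cc1c(F)cccc1F)-[n:8]1cccn1.[Cl-:3]`.

The forecaster reasoned that C7 should be an activated position. It thought the neighbouring ring nitrogen could take up the negative charge as the nucleophile added. It reasoned that the fused benzene ring would spread that charge further.

Which bonds change? The change drawn is an attack by an anionic nucleophile on a halogen-bearing aromatic carbon. In the drawing C7 bears Cl3, and N8 is a ring nitrogen of the pyrazolide. C7-N8 forms and C7-Cl3 breaks, and chloride is the second product.

How high should the barrier be? The forecaster judged the pyrazolide to be a fairly soft, delocalised anion. It concluded that addition would need a real barrier. The forecaster reasoned that the alkynyl group would pull a little density from the ring and would lower the barrier slightly. The forecaster assumed that the partners would begin strongly bound to each other. Reaching the transition state would mean giving up those favourable contacts and reorganising the ring. The forecaster guessed a single figure for the climb from these costs.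

How should the bonds look at the transition state? The forecaster pictured a roughly central and slightly addition-like structure with the ring carbon close to tetrahedral. The forecaster expected C7-N8 to be longer than in the product. It argued that chloride would be a good leaving group. It expected C7-Cl3 to be stretched from its length in the substrate.

Now to the calculation. Coordinates and energies stem from OrbMol v2 (a neural network potential). Energies are gas-phase electronic energy, measured from the two partners' complex, unless said otherwise.

What is the barrier? The computed step has a 2.3 kcal/mol barrier. The blind guess of 10.0 kcal/mol for the barrier lies 7.7 kcal/mol over the calculated value. A single starting conformer lies behind the barrier.

What about the two sides of the step? The same step carries a reaction energy of -35.0 kcal/mol, from the first minimum to the last, where the products remain together as one complex.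

How far have the two bonds changed at the transition state? GFN2-xTB supplied the Wiberg bond orders and the charges. The computed structure shows C7-N8 with a bond order of 0.26 at the saddle point and C7-Cl3 with a bond order of 0.94.

Where has the charge gone? The pyrazolide has given up charge at the saddle point, and the substrate has taken up charge at the transition state.

What is the length of the new bond? The product has C7-N8 at 1.42 Å at the product end of the path. The saddle point has C7-N8 at 2.21 Å at the saddle. The forecast of 1.90 Å for C7-N8 is 0.31 Å shorter than the calculated value.

And the bond to chlorine? The reactant side has C7-Cl3 at 1.74 Å at the start of the path. The saddle point has a C7-Cl3 distance of 1.76 Å at the transition state. The forecast of 2.10 Å for C7-Cl3 is 0.34 Å longer than the calculated value. The potential stands in for ωB97M-V/def2-TZVPD. To agree with DFT on steps of this kind, the energy of the saddle point was lowered by three tenths of a kcal/mol.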